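In the reactant `C[C:5]1=[N:6][O:1][C:4](C)([C:2](N)=O)C1` five atoms make up a ring: O1, N6, C5, an unlabelled methylene carbon and C4. C4 is bonded to O1 and carries a methyl group and the primary amide group, whose carbonyl carbon is C2. C5 sits across the methylene carbon from C4, bears a methyl group of its own and is drawn with a double bond to N6, which in turn is bonded to O1. In the product `C[C@:5]1([C:2](N)=O)C[C-:4](C)[O+:1]=[N:6]1` the amide group stands on C5, so the step moves a whole carbon substituent from one ring carbon to the other. C4-C2 breaks and C2-C5 forms. As drawn, C5-N6 drops to a single bond, O1-N6 rises to a double bond, and the product carries a formal negative charge on C4 and a formal positive charge on O1, where the reactant is drawn with no formal charges at all. At the saddle point the reacting atoms form a ring of four atoms.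

The structures leave the energies open. How high is the barrier for carrying the amide group across, and where does the product with its two formal charges lie against the reactant? How much do both numbers move when the functional and the basis set are changed? For what comes next, the level is B3LYP-D3(BJ)/def2-SVP in the gas phase and the energies are given in electronic energy, unless something else is named; a barrier is counted from the minimum at the reactant end of the path. For the climb to the saddle point the calculation gives a 63.2 kcal/mol barrier in electronic energy above the minimum at the reactant end of the path at B3LYP-D3(BJ)/def2-SVP in the gas phase. For the step from end to end it gives a reaction energy of 42.6 kcal/mol in electronic energy between the minima at the two ends of the path at B3LYP-D3(BJ)/def2-SVP in the gas phase.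

The other levels are single points on these optimised geometries, the saddle point's and those of the two minima. With the same functional and basis set but the dispersion term left out, the calculation gives a 63.9 kcal/mol barrier in electronic energy above the minimum at the reactant end of the path at B3LYP/def2-SVP//B3LYP-D3(BJ)/def2-SVP in the gas phase, and going from B3LYP-D3(BJ)/def2-SVP to B3LYP/def2-SVP//B3LYP-D3(BJ)/def2-SVP, in electronic energy in the gas phase, moves the barrier, counted from the minimum at the reactant end of the path, by 0.7 kcal/mol, which counts as about the same. The companion value is a reaction energy of 42.7 kcal/mol in electronic energy between the minima at the two ends of the path at B3LYP/def2-SVP//B3LYP-D3(BJ)/def2-SVP in the gas phase. The next functional comes with another basis set, and here the calculation gives a 68.2 kcal/mol barrier in electronic energy above the minimum at the reactant end of the path at M06-2X/def2-TZVP//B3LYP-D3(BJ)/def2-SVP in the gas phase. Against the starting value, going from B3LYP-D3(BJ)/def2-SVP to M06-2X/def2-TZVP//B3LYP-D3(BJ)/def2-SVP, in electronic energy in the gas phase, raises the barrier, counted from the minimum at the reactant end of the path, by 5.1 kcal/mol. Beside it stands a reaction energy of 47.4 kcal/mol in electronic energy between the minima at the two ends of the path at M06-2X/def2-TZVP//B3LYP-D3(BJ)/def2-SVP in the gas phase. The remaining functional keeps that second basis set, and the calculation gives a 68.0 kcal/mol barrier in electronic energy above the minimum at the reactant end of the path at ωB97M-V/def2-TZVP//B3LYP-D3(BJ)/def2-SVP in the gas phase along with a reaction energy of 47.3 kcal/mol in electronic energy between the minima at the two ends of the path at ωB97M-V/def2-TZVP//B3LYP-D3(BJ)/def2-SVP in the gas phase. By the calculation, going from B3LYP-D3(BJ)/def2-SVP to ωB97M-V/def2-TZVP//B3LYP-D3(BJ)/def2-SVP, in electronic energy in the gas phase, raises the barrier, counted from the minimum at the reactant end of the path, by 4.8 kcal/mol.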